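Look first at the two molecules as drawn. In `CC(=O)O[C:8]1=[CH:2]CCCC1` the double bond C2-C8 lies in a six-membered carbon ring. C8 carries the oxygen of an acetate ester group, and C2 carries a hydrogen. In `[N-:9]=[N+:4]=[O:7]` the chain runs N9, N4, O7, with the negative formal charge on N9 and the positive one on N4.

The step drawn here, read from left to right, is a 1,3-dipolar cycloaddition of nitrous oxide to an alkene.

What has to change? Two bonds form: O7-C2 and N9-C8. At the transition state the reacting atoms make a ring of five atoms. C2-C8 drops to a single bond. O7-N4 drops to a single bond.

How hard should that be, judging from the structures alone? The forecaster reasoned that bending this dipole into a cyclic arrangement would cost a lot of distortion energy. It thought the frontier orbitals of the dipole poorly matched to an ordinary alkene. The forecaster argued that the ester oxygen on C8 would push electron density onto C2 and help somewhat. The forecaster judged that an ester would be a weak donor next to an amino group. The forecaster concluded that the barrier should lie somewhat below that of a plain alkene.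

And the overall energy change? The forecaster reasoned that two new sigma bonds to carbon would release energy. It reasoned that the weak nitrogen-oxygen bond of the new ring would give some of that back. It concluded that the step should still release energy on balance.

Now to the calculation. For everything that comes, barriers are counted from the separated molecules; unless something else is named they are given in electronic energy, in the gas phase, at ωB97M-V/def2-TZVP//B3LYP-D3(BJ)/def2-SVP. The saddle point then stands for you as a barrier of 36.1 kcal/mol in electronic energy above the separated molecules at ωB97M-V/def2-TZVP//B3LYP-D3(BJ)/def2-SVP in the gas phase. On the height of the climb, the blind forecast of 27.0 kcal/mol for the barrier in electronic energy above the separated molecules at ωB97M-V/def2-TZVP//B3LYP-D3(BJ)/def2-SVP in the gas phase came out 9.1 kcal/mol too low. For the whole step, the calculation arrives at a -11.7 kcal/mol reaction energy in electronic energy between the separate, relaxed molecules of the two sides at ωB97M-V/def2-TZVP//B3LYP-D3(BJ)/def2-SVP in the gas phase. The blind forecast of -21.0 kcal/mol for the reaction energy in electronic energy between the separate, relaxed molecules of the two sides at ωB97M-V/def2-TZVP//B3LYP-D3(BJ)/def2-SVP in the gas phase came out 9.3 kcal/mol too low.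

From where do you count a barrier? A second starting point is open to you. Take it, and the saddle point has a barrier of 33.4 kcal/mol in electronic energy above the complex of the two partners at ωB97M-V/def2-TZVP//B3LYP-D3(BJ)/def2-SVP in the gas phase. Now move to the level that gave the structures. The barrier in electronic energy at B3LYP-D3(BJ)/def2-SVP in the gas phase counted from the complex of the two partners and that counted from the separated molecules lie 0.6 kcal/mol apart, which counts as about the same. Keep basis-set superposition in mind: with a double-zeta basis, partners that sit close use each other's basis functions, so the complex and the saddle point both come out a few kcal/mol too low relative to the separated molecules.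

What happens when the structures stay and only the method changes? Keeping the structures of the saddle point and of the minima on both sides as B3LYP-D3(BJ)/def2-SVP gave them, the barrier in electronic energy above the separated molecules in the gas phase is 30.4 kcal/mol at B3LYP-D3(BJ)/def2-SVP, 35.2 kcal/mol at B3LYP/6-31G(d), 34.5 kcal/mol at PBE0-D3(BJ)/def2-TZVP, 35.6 kcal/mol at ωB97X-D/def2-SVP and 36.1 kcal/mol at ωB97M-V/def2-TZVP. You can also take the shifts one at a time. Begin here: in electronic energy in the gas phase, the change from B3LYP-D3(BJ)/def2-SVP to B3LYP/6-31G(d)//B3LYP-D3(BJ)/def2-SVP raises the barrier, counted from the separated molecules, by 4.8 kcal/mol. Next, in electronic energy in the gas phase, the change from B3LYP-D3(BJ)/def2-SVP to PBE0-D3(BJ)/def2-TZVP//B3LYP-D3(BJ)/def2-SVP raises the barrier, counted from the separated molecules, by 4.1 kcal/mol. A third case: in electronic energy in the gas phase, the change from B3LYP-D3(BJ)/def2-SVP to ωB97X-D/def2-SVP//B3LYP-D3(BJ)/def2-SVP raises the barrier, counted from the separated molecules, by 5.2 kcal/mol.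

Last, what does a continuum around the molecules do? Going from the gas phase to a conductor-like polarizable continuum model of acetonitrile at B3LYP-D3(BJ)/def2-SVP, in electronic energy, moves the barrier, counted from the separated molecules, by 0.1 kcal/mol, which counts as about the same. Keep the solvent and swap the model: going from the gas phase to the SMD (solvation model based on density) continuum model of acetonitrile at B3LYP-D3(BJ)/def2-SVP, in electronic energy, lowers the barrier, counted from the separated molecules, by 1.3 kcal/mol. Now the other solvent: going from the gas phase to a conductor-like polarizable continuum model of toluene at B3LYP-D3(BJ)/def2-SVP, in electronic energy, moves the barrier, counted from the separated molecules, by 0.2 kcal/mol, which counts as about the same. Its second model completes the set: going from the gas phase to the SMD (solvation model based on density) continuum model of toluene at B3LYP-D3(BJ)/def2-SVP, in electronic energy, moves the barrier, counted from the separated molecules, by 0.5 kcal/mol, which counts as about the same.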